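The same alkene chain links the benzene ring to the tetrahydropyridine ring on both sides of this step, the same methyl group sits on that ring's nitrogen, and the same tert-butyl groups sit on the pyridine rings; that is where I begin with your question of what the copper does to the aryl iodide. Here is the whole step, with the copper complex and the aryl iodide on the left and a single copper complex on the right: `CN1CC=C(/C=C/c2ccc[c:4]([I:2])c2)CC1.[Cu:1]<-1([N:3]2CCCC2=O)<-[n]2c(cc(cc2)C(C)(C)C)-c2[n]1ccc(c2)C(C)(C)C>>[Cu:1]<-1([c:4]2cccc(c2)/C=C/C2=CCN(CC2)C)([N:3]2CCCC2=O)(<-[n]2c(-c3[n]1ccc(C(C)(C)C)c3)cc(cc2)C(C)(C)C)[I:2]`. What happens here is an oxidative addition of an aryl halide to a neutral copper complex. Read the metal first. In the starting complex Cu1 bears di-tert-butylbipyridine and a deprotonated pyrrolidinone. Behind structures and energies stands OrbMol v2, a neural network potential. The pyrrolidinone ring is attached through N3, the nitrogen beside its carbonyl group, and the bipyridine is attached through both of its pyridine nitrogens. At the start the two drawn molecules make up a single complex, and the aryl halide is not yet bound to Cu1 at the start, and its approach is part of the climb. Now look at the benzene ring: C4 carries I2, and one ring carbon lies between C4 and the carbon that carries the chain. As drawn, Cu1-C4 and Cu1-I2 form while C4-I2 breaks. The right side therefore shows Cu1 holding C4, I2, N3 and both pyridine nitrogens.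

The drawing leaves several questions open. How far apart are C4 and I2 in the transition state, and does Cu1 already hold both of them there? What happens to the angles around the metal? Which spin state does the complex take? What does the step cost in energy?

Take the atoms that move first. At the top Cu1-C4 is 2.07 Å, at the finish 1.91 Å. At the top Cu1-I2 is 2.54 Å, at the finish 2.49 Å. At the top C4-I2 measures 2.43 Å; it is 2.09 Å at the outset and 3.05 Å at the finish. Then turn to the angles at the metal. The angle C4-Cu1-I2 is 62° at the top and 87° at the finish. At the top the angle N3-Cu1-C4 is 93°, at the finish 85°. The pyrrolidinone nitrogen has its own pair of values. Cu1-N3 is 1.98 Å at the top and 1.90 Å at the finish.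

OrbMol v2 aims to copy ωB97M-V/def2-TZVPD, and a small network taught at that level on similar steps corrected the electronic energies. The complex was taken as a singlet throughout. The measure is gas-phase electronic energy, from the starting minimum. The step takes a climb of 29.6 kcal/mol to the saddle point. The barrier counts from one conformer and arrangement of the partners, and a lower one may exist. Counted from the start, the final form is 24.9 kcal/mol higher. The finish then faces an activation barrier of 4.7 kcal/mol for the way back. The electronic energies hold no zero-point energy. Only this one step of the cycle was calculated. At the end of this step one nitrogen of the chelating ligand is held only loosely by copper.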